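What the forecaster could see was the pair of drawn structures, the list of bonds that change, and the method and medium to be applied; what it could not see was any energy, length or bond order from the calculation. The open reactant `C#C[C:1](/[N:8]=[C:7](\C)CO)=[CH2:6]` carries a chain of four atoms, C6, C1, N8 and C7. C1 bears an ethynyl group, and C7 bears a methyl and a hydroxymethyl group. In the product `C#C[C:1]1=[N:8][C:7](C)(CO)[CH2:6]1` the two ends of this chain are joined, so a ring of four atoms closes. C7-C6 forms as the only new bond. C1-C6 drops to a single bond, C1-N8 rises to a double bond, and C7-N8 drops to a single bond.

The forecaster reasoned that the closure should cost energy overall, since a small ring with an internal double bond would replace a conjugated chain. From this the forecaster inferred that the transition state would be late, with the ring expected to be close to its final form and the ends of the chain already near one another. On the substituents, the forecaster thought that the ethynyl group would stabilise the open chain and should therefore add to the barrier. The forecaster argued that the two groups on C7 would help the closure somewhat. In the forecaster's view these influences would cancel, and the barrier was expected to be that of an ordinary four-electron closure to a small ring.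

The geometry comes before the energies. At the saddle point the reacting atoms form a ring of four atoms, and the calculation gives C7-C6 measuring 2.15 Å at the transition state; for reference, it gives C7-C6 measuring 1.57 Å at the product end of the path. For the electronic description, the charges are IAO charges and the bond orders are of Wiberg's kind, in the IAO basis, at B3LYP-D3(BJ)/def2-SVP. The calculation finds C7-C6 with a bond order of 0.50 at the transition state, and C7-C6 has made 50% of its change in bond order. The three bonds of the old chain appear as C1-C6 with a bond order of 1.32, C1-N8 with a bond order of 1.46 and C7-N8 with a bond order of 1.31. As for the course of the reorganisation, along the path the bonds change in one stage. The two ends of the chain carry -0.36 e on C6 at the transition state and 0.20 e on C7.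

Now the energies, for which a convention is needed: barriers are counted from the minimum at the reactant end of the path; unless something else is named they are given in electronic energy, in the gas phase, at M06-2X/def2-TZVP//B3LYP-D3(BJ)/def2-SVP. For the closure the calculation gives a 42.7 kcal/mol barrier in electronic energy above the minimum at the reactant end of the path at M06-2X/def2-TZVP//B3LYP-D3(BJ)/def2-SVP in the gas phase. Across the three methods applied, the same saddle point gives a barrier in electronic energy above the minimum at the reactant end of the path in the gas phase of 41.1 kcal/mol at B3LYP-D3(BJ)/def2-SVP, 41.2 kcal/mol at ωB97M-V/def2-TZVP and 42.7 kcal/mol at M06-2X/def2-TZVP. For the balance between chain and ring the calculation gives a reaction energy of 4.5 kcal/mol in electronic energy between the minima at the two ends of the path at M06-2X/def2-TZVP//B3LYP-D3(BJ)/def2-SVP in the gas phase.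

The verdicts can be taken item by item. On the length of the new bond, the blind forecast of 2.10 Å for C7-C6 at the transition state came out 0.05 Å too short, which counts as a hit. On the position of the saddle point along the path, the blind forecast that the transition state would be late does not hold: this is a central transition state. On the height of the climb, the blind forecast of 38.0 kcal/mol for the barrier in electronic energy above the minimum at the reactant end of the path at M06-2X/def2-TZVP//B3LYP-D3(BJ)/def2-SVP in the gas phase came out 4.7 kcal/mol too low.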